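In `CC(C)[C@@:5]1(C(F)(F)F)[CH2:6][C:8](=O)[O:9]1>>CC(C)[C:5](C(F)(F)F)=[O:9].O=[C:8]=[CH2:6]`, the reacting carbon C5 carries an isopropyl group and a trifluoromethyl group, and its neighbour C6 is a methylene carbon with two hydrogens. As drawn, from left to right, this step is a [2+2] cycloreversion of a beta-lactone to a ketene and a carbonyl compound. The ring of the reactant has four members. On the left stands the lactone `CC(C)[C@@:5]1(C(F)(F)F)[CH2:6][C:8](=O)[O:9]1`: C5 is bonded to the ring oxygen O9 and to C6, C6 is bonded to the carbonyl carbon C8, and C8 is bonded to O9. C5 is drawn there as a stereocentre with a defined configuration. On the right stand two molecules. The ketone `CC(C)[C:5](=[O:9])C(F)(F)F` has C5 as its carbonyl carbon and O9 as its oxygen, and C5 is no stereocentre in it. In ketene, `[CH2:6]=[C:8]=O`, C6 is the methylene end, joined to C8, which bears the former carbonyl oxygen of the lactone. The bond C5-C6 breaks. The bond O9-C8 breaks. C5-O9, a single bond in the ring, rises to a double bond. C6-C8, also a single bond in the ring, rises to a double bond. The product side holds no link between atoms that are unbonded on the left. By reaction energy is meant the difference between the separate, relaxed molecules of the two sides; one set of geometries, optimised at B3LYP-D3(BJ)/def2-SVP, serves both levels; electronic energies in the gas phase are used throughout. For this step the calculation gives a reaction energy of 33.0 kcal/mol at B3LYP-D3(BJ)/def2-SVP and of 25.6 kcal/mol at B3LYP-D3(BJ)/def2-TZVP, a shift of -7.4 kcal/mol. Among the 167 steps counted for this class, the median shift is -5.9 kcal/mol, with eight of ten between -7.3 kcal/mol and -5.4 kcal/mol; among those counted, this step lies under that span. As to a further step of the class, the reaction energy at B3LYP-D3(BJ)/def2-TZVP is estimated as the one at B3LYP-D3(BJ)/def2-SVP less 5.9 kcal/mol, with a margin of 1.4 kcal/mol, as far as that span reaches from the median; what the margin covers is the shift's spread among the counted steps, not the error of either level. This step by the rule: 33.0 kcal/mol less 5.9 kcal/mol comes to 27.1 kcal/mol, where B3LYP-D3(BJ)/def2-TZVP gives 25.6 kcal/mol; 1.5 kcal/mol apart, outside the margin. With the geometries unchanged, a better level, ωB97M-V/def2-TZVP, gives this step a reaction energy of +33.0 kcal/mol.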